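`COC(=O)C[N+:2](=[CH2:5])[O-:4].NC(=O)[CH:8]=[CH2:7]`

Which bonds have to be made, and which have to be given up, among the atoms N2, O4, C5, C7 and C8 in `COC(=O)C[N+:2](=[CH2:5])[O-:4].NC(=O)[CH:8]=[CH2:7]>>COC(=O)C[N:2]1[CH2:5][CH2:7][C@H:8](C(N)=O)[O:4]1`? As drawn, from left to right, this step is a 1,3-dipolar cycloaddition of a nitrone to an alkene.

What does each molecule bring to the step? The nitrone `[CH2:5]=[N+:2]([O-:4])CC(=O)OC` carries three of the atoms in one chain: C5 is a methylene end, double-bonded to N2, and N2 is single-bonded to O4. As drawn, N2 has a formal positive charge and O4 a formal negative charge. The third substituent on N2 is a methylene group that leads on to a methyl ester. The alkene `[CH2:7]=[CH:8]C(N)=O` brings the double bond C7-C8. C7 is a methylene end with two hydrogens, and C8 bears one hydrogen and a primary amide group.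

Which ends meet? The two methylene ends join, and C5-C7 forms as a new bond. O4 attaches to the carbon that bears the amide group, and O4-C8 forms as a new bond. Two bonds form, then, one from each end of the chain of the nitrone. C5-N2 drops to a single bond, and C7-C8 drops to a single bond. As drawn, no atom leaves, and N2 and O4 remain joined to each other.

What is new in the product? In `COC(=O)C[N:2]1[CH2:5][CH2:7][C@H:8](C(N)=O)[O:4]1`, the two molecules have become one, with a five-membered ring that holds nitrogen and oxygen side by side. The formal charges are gone, and C8 is a stereocentre as drawn, bearing the ring oxygen, one hydrogen and the amide group.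

On geometries from B3LYP-D3(BJ)/def2-SVP throughout: electronic energies in the gas phase, with barriers from the complex of the two partners. The barriers here count from the complex to which the two molecules first bind: at B3LYP-D3(BJ)/def2-SVP it lies 13.2 kcal/mol below them, and from them the barrier would read -3.6 kcal/mol, a negative number. The depth of the complex is no sharp number here: in a double-zeta basis close partners borrow each other's basis functions, and that lowers both the complex and the transition state by a few kcal/mol against the separated molecules.

+4.0 kcal/mol: by so much this step's barrier moves from B3LYP-D3(BJ)/def2-SVP, 9.6 kcal/mol, to ωB97M-V/def2-TZVP, 13.6 kcal/mol. For that change the class's median is +2.8 kcal/mol over 386 steps computed alike; eight of ten lie between +1.4 kcal/mol and +4.1 kcal/mol; this step lies inside that span. The barrier at B3LYP-D3(BJ)/def2-SVP with the class's median added came within 1.4 kcal/mol of the barrier at ωB97M-V/def2-TZVP in eight of ten or more of these steps: allow for as much on a next step of the class. For this step the sum is 12.4 kcal/mol and the barrier at ωB97M-V/def2-TZVP 13.6 kcal/mol: 1.2 kcal/mol apart, within the allowance; with nothing added the two barriers lie 4.0 kcal/mol apart; this step is itself among the 386 steps counted.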